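The question is how high the barrier of this step is, and from which zero, at which level and in which medium that height is quoted.

On the left of `COC(=O)[C:9](C)=[N+:8]=[N-:1].C[C:3](C1CC1)=[S:4]>>COC(=O)[C@:9]1(C)[N:8]=[N:1][C@:3](C)(C2CC2)[S:4]1`, C9 carries an ester group and a methyl group and is bonded to N8, which is bonded to the terminal N1, while C3 carries a methyl group and a cyclopropyl ring and is double-bonded to S4. On the right, C9-S4 is a new bond and N1-C3 is a new bond, and the ring that closes holds five atoms: C9, N8, N1, C3 and S4. C9-N8 drops to a single bond, and S4-C3 drops to a single bond. The formal charges on N8 and N1 are gone on the right. The step drawn here, read from left to right, is a 1,3-dipolar cycloaddition of a diazo compound to a thiocarbonyl group.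

Three things stay open. From which starting point is the barrier counted? What do other levels make of the same geometries? What does a change of medium do to it?

Unless something else is named, an energy here is an electronic energy at ωB97M-V/def2-TZVP on geometries from B3LYP-D3(BJ)/def2-SVP in the gas phase and a barrier is counted from the separated molecules. For the saddle point joining these structures, the calculation finds an 8.2 kcal/mol barrier above the separated molecules, in electronic energy at ωB97M-V/def2-TZVP//B3LYP-D3(BJ)/def2-SVP in the gas phase. The separated molecules are one possible starting point. The two partners also meet in a complex, the minimum at the reactant end of the path, and that minimum is a starting point of its own. The same saddle point has a 14.0 kcal/mol barrier above the complex of the two partners, in electronic energy at ωB97M-V/def2-TZVP//B3LYP-D3(BJ)/def2-SVP in the gas phase. How far apart do these two zeros lie? Counted from the complex of the two partners the barrier in electronic energy at B3LYP-D3(BJ)/def2-SVP in the gas phase is 8.6 kcal/mol higher than counted from the separated molecules. The depth of the complex is no sharp number here: in a double-zeta basis close partners borrow each other's basis functions, and that lowers both the complex and the transition state by a few kcal/mol against the separated molecules.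

Now the level of theory, with every geometry left as it stands. What does each level make of the one saddle point? With the saddle point and the minima on both sides kept as optimised at B3LYP-D3(BJ)/def2-SVP, the barrier in electronic energy above the separated molecules in the gas phase comes to 4.2 kcal/mol at B3LYP-D3(BJ)/def2-SVP, 15.4 kcal/mol at B3LYP/6-31G(d), 5.0 kcal/mol at B3LYP-D3(BJ)/6-31G(d), 7.0 kcal/mol at PBE0-D3(BJ)/def2-TZVP and 8.2 kcal/mol at ωB97M-V/def2-TZVP. Each of these values can also be set against the one at the level of the geometries, and three such shifts follow. From B3LYP-D3(BJ)/def2-SVP to B3LYP/6-31G(d)//B3LYP-D3(BJ)/def2-SVP the barrier, counted from the separated molecules, rises by 11.2 kcal/mol; both barriers are in electronic energy in the gas phase. Next, from B3LYP-D3(BJ)/def2-SVP to B3LYP-D3(BJ)/6-31G(d)//B3LYP-D3(BJ)/def2-SVP the barrier, counted from the separated molecules, moves by 0.8 kcal/mol: the two values count as about the same; both barriers are in electronic energy in the gas phase. Then, from B3LYP-D3(BJ)/def2-SVP to PBE0-D3(BJ)/def2-TZVP//B3LYP-D3(BJ)/def2-SVP the barrier, counted from the separated molecules, rises by 2.8 kcal/mol; both barriers are in electronic energy in the gas phase.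

Last comes the medium, with the level of the geometries kept. Two solvents appear, each in two continuum models. What does each do to the barrier? At B3LYP-D3(BJ)/def2-SVP, in electronic energy, a conductor-like polarizable continuum model of acetonitrile in place of the gas phase raises the barrier, counted from the separated molecules, by 1.8 kcal/mol. For the second model of that solvent, at B3LYP-D3(BJ)/def2-SVP, in electronic energy, the SMD (solvation model based on density) continuum model of acetonitrile in place of the gas phase raises the barrier, counted from the separated molecules, by 1.2 kcal/mol. The other solvent comes next. At B3LYP-D3(BJ)/def2-SVP, in electronic energy, a conductor-like polarizable continuum model of toluene in place of the gas phase moves the barrier, counted from the separated molecules, by 0.9 kcal/mol: the two values count as about the same. In its second model, at B3LYP-D3(BJ)/def2-SVP, in electronic energy, the SMD (solvation model based on density) continuum model of toluene in place of the gas phase moves the barrier, counted from the separated molecules, by 1.0 kcal/mol: the two values count as about the same.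

Where does the step lead? Its end is the ring `COC(=O)[C@]1(C)N=N[C@](C)(C2CC2)S1`. The step has a reaction energy that comes to -21.0 kcal/mol between the minima at the two ends of the path, in electronic energy at ωB97M-V/def2-TZVP//B3LYP-D3(BJ)/def2-SVP in the gas phase. It also has a reaction energy that comes to -12.1 kcal/mol between the minima at the two ends of the path, in electronic energy at B3LYP-D3(BJ)/def2-SVP in the gas phase.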